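Student: If someone sees only the drawn structures of this rearrangement, how high a barrier do they arrive at, and what does the saddle point look like beside that?

Let us begin with what the forecaster could see, and what not. It had the reactant `C[CH2:5][C:3](N)([OH:1])[CH:4]=[CH2:7]` and the product `C[CH2:5][CH:4]([CH3:7])[C:3](N)=[O:1]`, the list of changing bonds, and the method. It had no energy, no length and no bond order from any calculation.

Read the structures yourself before we go on. In the reactant C3 carries four things: the amino group, the hydroxyl group with O1 and H1, the ethyl group through C5, and the vinyl group through C4. In the product the ethyl group sits on C4, the former H1 sits on C7, and C3 is the carbon of an amide group. So C3-C5 breaks and C5-C4 forms, while O1-H1 breaks and C7-H1 forms. C3-O1 rises to a double bond, and C4-C7 drops to a single bond. The reacting atoms form a ring of six atoms at the transition state.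

Now the forecast. The forecaster reasoned that a neutral shift of an alkyl group would put the migrating carbon in a bridge between two carbons. It thought that such a three-centre arrangement would be electronically poor. It also expected the hydrogen transfer from oxygen to carbon to run through an awkward cyclic arrangement, with the hydrogen bent away from a straight line between its two partners. The forecaster thought that the amino group would help by pushing electron density into the growing carbonyl group, but it judged that this help could not remove the cost of the bridged carbon. On the barrier, then, the forecaster expected a demanding step. For the geometry, the forecaster pictured the migrating carbon roughly equidistant from C3 and C4, and it expected that carbon to stay somewhat closer to the carbon that it leaves. The forecaster argued that the large driving force would place the bond breaking before the midpoint, while it expected the hydrogen delivery to carbon to be advanced. Weighing the two, the forecaster concluded that the transition state would be central.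

The energies are electronic energies at B3LYP-D3/TZVP in the gas phase, each side as the set optimised it: the energies and the saddle point come from the RGD1 data set, which assigned the saddle point to this reaction with a trained classifier and reports no path followed from it at a DFT level. Ours are the bond orders (Wiberg, IAO basis) and the IAO charges, at B3LYP-D3(BJ)/def2-SVP on the set's geometries.

Take the migrating ethyl group to begin with, and look at the bond to the carbon it leaves. The optimised saddle point has C3-C5 at 1.64 Å at the transition state, and the forecast of 2.05 Å for C3-C5 was 0.41 Å too long. The bond order tells how much of this bond is there: the analysis finds C3-C5 with a bond order of 0.79. Next comes the new carbon-carbon contact. The same structure shows C5-C4 at 2.40 Å. On that distance, the forecast of 2.20 Å for C5-C4 was 0.20 Å too short. Its bond order is in keeping with the length, since the calculation has C5-C4 with a bond order of 0.13.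

The hydrogen is the other part of the ring. At the saddle point we find O1-H1 at 1.65 Å and C7-H1 at 1.22 Å. Setting the hydrogen transfer beside the ethyl shift: at the transition state, O1-H1 is further along than C3-C5, and at the transition state, C5-C4 is less advanced than C7-H1. In shares of the change, O1-H1 stands at 75% of its change in bond order at the transition state, and C3-C5 stands at 18% of its change in bond order. For the two forming bonds, C7-H1 stands at 69% of its change in bond order, and C5-C4 stands at 13% of its change in bond order. One figure gathers the four bonds: the four forming and breaking bonds have made 44% of their change in bond order on average. How evenly they have changed is expressed by a synchronicity of 0.57 at the transition state. That brings us to the look of the saddle point as a whole. The blind forecast that the transition state would be central holds: the transition state is central.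

Only now the energies. Between the two sides the calculation gives a -32.0 kcal/mol reaction energy. For the way back there is a 100.2 kcal/mol reverse barrier above the product. In the forward direction, which is what you asked about, the saddle point means a barrier above the reactant that comes to 68.3 kcal/mol; the blind forecast of 55.0 kcal/mol for the barrier was 13.3 kcal/mol too low.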